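I start with what is drawn. The diene is `CS/[CH:5]=[CH:2]/[CH:8]=[CH2:9]`. A methylthio group sits on C5, and C9 is a plain methylene end. The alkene partner is `O=C/[CH:3]=[CH:1]/C(F)(F)F`. C3 bears the aldehyde group, and C1 bears the trifluoromethyl group.

Now the bonds. C9-C1 forms and C5-C3 forms. C8-C2 rises to a double bond. C9-C8, C2-C5 and C1-C3 each drop to a single bond. The product `CS[C@@H]1C=CC[C@@H](C(F)(F)F)[C@@H]1C=O` is a cyclohexene. At the transition state the reacting atoms form a ring of six atoms, and its shape is endo, with the aldehyde carbonyl group s-cis to the reacting C1-C3 double bond.

What would one say with no computer at hand? The forecaster reasoned that sulfur pushes electron density toward the far end of the diene. It reasoned that the aldehyde and the trifluoromethyl group both pull electrons out of the alkene. The forecaster judged the drawn pairing of ends to be the polarity match, so the climb should come out below that of the unsubstituted parent cycloaddition. The trifluoromethyl group was expected to push the climb back up somewhat. The forecaster argued that the new sigma bonds are worth more than the pi bonds spent, so the step should release much energy. Three neighbouring stereocentres were expected to trim that release slightly.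

I need a convention before I quote any energy: unless something else is named, an energy here is an electronic energy at ωB97M-V/def2-TZVP on geometries from B3LYP-D3(BJ)/def2-SVP in the gas phase, and a barrier is counted from the separated molecules. The calculation finds a barrier in electronic energy above the separated molecules at ωB97M-V/def2-TZVP//B3LYP-D3(BJ)/def2-SVP in the gas phase that comes to 9.8 kcal/mol. The blind forecast of 15.0 kcal/mol for the barrier in electronic energy above the separated molecules at ωB97M-V/def2-TZVP//B3LYP-D3(BJ)/def2-SVP in the gas phase lies 5.2 kcal/mol over the calculated value. For the whole step I get a -46.3 kcal/mol reaction energy in electronic energy between the separate, relaxed molecules of the two sides at ωB97M-V/def2-TZVP//B3LYP-D3(BJ)/def2-SVP in the gas phase. On that quantity, the blind forecast of -37.0 kcal/mol for the reaction energy in electronic energy between the separate, relaxed molecules of the two sides at ωB97M-V/def2-TZVP//B3LYP-D3(BJ)/def2-SVP in the gas phase lies 9.3 kcal/mol over the calculated value.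

That is one saddle point and one number for it. I keep the geometries and go through the levels: on the geometries optimised at B3LYP-D3(BJ)/def2-SVP, the saddle point's and those of the minima on both sides, the barrier in electronic energy above the separated molecules in the gas phase comes to 1.4 kcal/mol at B3LYP-D3(BJ)/def2-SVP, 1.8 kcal/mol at B3LYP-D3(BJ)/6-31G(d), 4.6 kcal/mol at M06-2X/6-31G(d), 8.6 kcal/mol at ωB97X-D/6-311+G(d,p) and 9.8 kcal/mol at ωB97M-V/def2-TZVP. I take each shift against the geometry's own level. In electronic energy in the gas phase, the change from B3LYP-D3(BJ)/def2-SVP to B3LYP-D3(BJ)/6-31G(d)//B3LYP-D3(BJ)/def2-SVP moves the barrier, counted from the separated molecules, by 0.4 kcal/mol, which counts as about the same. Next functional: in electronic energy in the gas phase, the change from B3LYP-D3(BJ)/def2-SVP to M06-2X/6-31G(d)//B3LYP-D3(BJ)/def2-SVP raises the barrier, counted from the separated molecules, by 3.2 kcal/mol. Then the range-separated one: in electronic energy in the gas phase, the change from B3LYP-D3(BJ)/def2-SVP to ωB97X-D/6-311+G(d,p)//B3LYP-D3(BJ)/def2-SVP raises the barrier, counted from the separated molecules, by 7.2 kcal/mol.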